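`Br[C:8]([CH:4]=[CH2:6])=[CH2:3].CC(=O)OC[CH:9]=[O:5]`

In all four reactions the same diene, `[CH2:6]=[CH:4][C:8](=[CH2:3])Br`, meets an aldehyde, and the groups around the reacting atoms can be read off the drawing. The diene carries bromine on C8, an inner carbon, directly bonded to the terminal methylene carbon C3. The other inner carbon, C4, and the other terminal carbon, C6, carry only hydrogen. The aldehyde carbon C9 bears one hydrogen and the group that varies, and its oxygen O5 is bonded to C9 alone. With the acetoxymethyl member as the example, the reaction as drawn is `Br[C:8]([CH:4]=[CH2:6])=[CH2:3].CC(=O)OC[CH:9]=[O:5]>>CC(=O)OC[C@H:9]1[CH2:3][C:8](Br)=[CH:4][CH2:6][O:5]1`. Two bonds form, C3-C9 and C6-O5, and the reacting atoms make a ring of six atoms at the transition state. In the drawing, C9-O5 drops to a single bond, C4-C6 drops to a single bond and C3-C8 drops to a single bond, while C8-C4 rises to a double bond. The product, `CC(=O)OC[C@H:9]1[CH2:3][C:8](Br)=[CH:4][CH2:6][O:5]1`, is a six-membered ring with one oxygen, O5, which links C6 and C9. Bromine stays on C8, and the varied group stays on C9.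

Only the group on C9 changes from member to member, and it stands directly on a reacting atom. The four aldehydes are `CC(=O)OCC=O` with its acetoxymethyl group, `O=CC(F)F` with its difluoromethyl group, `O=Cc1ncco1` with its oxazol-2-yl group and `COC(C=O)OC` with its dimethoxymethyl group. Three of these groups attach through a saturated carbon. The difluoromethyl carbon holds two fluorines, the dimethoxymethyl carbon holds two methoxy oxygens, and the acetoxymethyl carbon is a methylene holding one ester oxygen. The oxazol-2-yl group stands apart as drawn: it attaches through a carbon of a five-membered ring, the one between the ring nitrogen and the ring oxygen.

The forecaster reasoned that the barrier should follow how strongly the group on C9 would pull electron density out of the carbonyl. The forecaster judged that the ranking would be one of aldehyde electrophilicity. Two fluorines beside C9 should give the strongest inductive pull of the set, and that should give the difluoromethyl member the lowest barrier. The forecaster thought that conjugation with the oxazol-2-yl ring would lower the acceptor orbital substantially, and it expected that member in second place. The two oxygens of the dimethoxymethyl group should withdraw less than two fluorines, which would put that member third. The single ester oxygen of the acetoxymethyl group should give the weakest pull, and that member should carry the highest barrier.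

The barriers themselves come from the calculation. Energies are given in electronic energy at ωB97M-V/def2-TZVP//B3LYP-D3(BJ)/def2-SVP in the gas phase and a barrier is counted from the separated molecules, unless something else is named. The blind forecast that the barriers would rise in the order the difluoromethyl member, the oxazol-2-yl member, the dimethoxymethyl member and the acetoxymethyl member does not hold: in rising order of the barrier in electronic energy above the separated molecules at ωB97M-V/def2-TZVP//B3LYP-D3(BJ)/def2-SVP in the gas phase: the difluoromethyl member, 19.0 kcal/mol; the dimethoxymethyl member, 20.6 kcal/mol; the oxazol-2-yl member, 21.7 kcal/mol; the acetoxymethyl member, 22.9 kcal/mol. Between the four aldehydes the calculation finds a range of 3.9 kcal/mol between the lowest and the highest value of the barrier in electronic energy above the separated molecules at ωB97M-V/def2-TZVP//B3LYP-D3(BJ)/def2-SVP in the gas phase in the series.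

Which other quantity moves from member to member along with these values? The first candidate is the overall energy change of the step. Over the four reactions, in rising order of the reaction energy in electronic energy between the separate, relaxed molecules of the two sides at ωB97M-V/def2-TZVP//B3LYP-D3(BJ)/def2-SVP in the gas phase: the difluoromethyl member, -34.7 kcal/mol; the dimethoxymethyl member, -32.7 kcal/mol; the acetoxymethyl member, -29.3 kcal/mol, and the oxazol-2-yl member, -29.2 kcal/mol, about the same. Does the reaction energy go along with the barrier here? Among the four members, in every pair that differs in both, the lower barrier in electronic energy above the separated molecules at ωB97M-V/def2-TZVP//B3LYP-D3(BJ)/def2-SVP in the gas phase goes with the lower reaction energy between the separate, relaxed molecules of the two sides; in one further pair the barrier differs though the reaction energy does not. The next quantity is a length at the saddle point.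

In the optimised structures, in rising order of the length of C3-C9 at the transition state: the difluoromethyl member, 2.02 Å, and the dimethoxymethyl member, 2.03 Å, and the acetoxymethyl member, 2.04 Å, about the same; the oxazol-2-yl member, 2.08 Å. For what comes next, bond orders are Wiberg bond orders in the IAO basis and charges are IAO charges, at B3LYP-D3(BJ)/def2-SVP. How far has each new bond come at the transition state? C3-C9 stands at 47% of its change in bond order at the transition state of the acetoxymethyl member, and C6-O5 stands at 35% of its change in bond order. The transition state of the acetoxymethyl member is central. Turning to the difluoromethyl member, C3-C9 stands at 47% of its change in bond order at the transition state of the difluoromethyl member, and C6-O5 stands at 31% of its change in bond order. At the transition state of the difluoromethyl member, C6-O5 is less advanced than C3-C9, and the transition state of the difluoromethyl member is early. In the oxazol-2-yl member, C3-C9 stands at 45% of its change in bond order at the transition state of the oxazol-2-yl member, and C6-O5 stands at 39% of its change in bond order. The transition state of the oxazol-2-yl member is central. For the dimethoxymethyl member, C3-C9 stands at 48% of its change in bond order at the transition state of the dimethoxymethyl member, and C6-O5 stands at 33% of its change in bond order. The transition state of the dimethoxymethyl member is central.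

The two atoms of the aldehyde carbonyl carry charges at the saddle point as well. In the acetoxymethyl member the calculation places 0.16 e on C9 at the transition state of the acetoxymethyl member beside -0.45 e on O5. The difluoromethyl member has 0.14 e on C9 at the transition state of the difluoromethyl member and -0.44 e on O5. The oxazol-2-yl member shows 0.14 e on C9 at the transition state of the oxazol-2-yl member and -0.43 e on O5. The dimethoxymethyl member carries 0.15 e on C9 at the transition state of the dimethoxymethyl member and -0.44 e on O5. The diene termini that bond to these two atoms remain. The acetoxymethyl member has -0.30 e on C3 at the transition state of the acetoxymethyl member and -0.13 e on C6. In the difluoromethyl member the values are -0.29 e on C3 at the transition state of the difluoromethyl member and -0.13 e on C6. The oxazol-2-yl member shows -0.29 e on C3 at the transition state of the oxazol-2-yl member and -0.12 e on C6. The dimethoxymethyl member carries -0.29 e on C3 at the transition state of the dimethoxymethyl member and -0.13 e on C6.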